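`O=[C:4]1[CH2:5][C@H:6](c2ccncc2)[O:7]1>>O=[C:4]=[O:7].c1cc([CH:6]=[CH2:5])ccn1`

`O=[C:4]1[CH2:5][C@H:6](c2ccc(Br)cc2)[O:7]1>>O=[C:4]=[O:7].Brc1ccc([CH:6]=[CH2:5])cc1`

The two reactions drawn here belong to one class: read from left to right, each is a loss of carbon dioxide from a beta-lactone ([2+2] cycloreversion to an alkene).

Both the 4-pyridyl member and the 4-bromophenyl member start from the same core, a four-membered ring of three carbons and one oxygen that is a cyclic ester. The atoms of this ring carry the same labels in each reactant: C4 is the carbonyl carbon, C5 a methylene carbon, C6 a methine carbon bearing one hydrogen and the aryl group, and O7 the ring oxygen, which joins C6 to C4. The drawn change is also common to the two. C5-C4 breaks and C6-O7 breaks; no new bond appears between atoms that were apart. Of the ring bonds that remain, C5-C6 rises to a double bond and O7-C4 rises to a double bond. The one group that differs stands on C6, an atom that loses a bond, and is attached there through a ring carbon. In the 4-pyridyl member it is a pyridine ring with its nitrogen opposite that attachment; in the 4-bromophenyl member it is a benzene ring with bromine at the same opposite position. Each reaction gives two products: carbon dioxide, made of C4, O7 and the carbonyl oxygen, and an alkene in which C6 and C5 are the vinyl carbons on the unchanged aryl ring.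

Electronic energy and the level B3LYP-D3(BJ)/def2-SVP apply to every barrier here; one set of geometries, from the gas phase, serves both media; either member's barrier starts from the reactant at its lowest located minimum; which barrier is the lower is said only for gaps over 1.0 kcal/mol.

The barriers in the gas phase are 35.2 kcal/mol for the 4-pyridyl member and 32.0 kcal/mol for the 4-bromophenyl member: the 4-bromophenyl member has the lower barrier, by 3.2 kcal/mol.

In a conductor-like polarizable continuum model of acetonitrile, the 4-pyridyl member has a barrier of 31.4 kcal/mol and the 4-bromophenyl member one of 26.2 kcal/mol; between the two lies a gap of 5.2 kcal/mol, the 4-bromophenyl member being the lower.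

Between the gas phase and the conductor-like model of acetonitrile the two barriers move by -3.8 kcal/mol (the 4-pyridyl member) and -5.8 kcal/mol (the 4-bromophenyl member): the gap (the 4-bromophenyl member's barrier less the 4-pyridyl member's) goes from -3.2 kcal/mol to -5.2 kcal/mol and so moves by 2.0 kcal/mol.

Taking the counted pairs of the class together, 196 pairs of 106 reactions, by size, the median move is 4.3 kcal/mol for a barrier and 1.4 kcal/mol for a gap, and eight gaps of ten move by 3.1 kcal/mol or less; the order that is called in the gas phase, in 151 pairs, stands in the conductor-like model of acetonitrile in 140, is turned round in none and is too close to call in 11; this pair is among those counted.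

Where a further pair of the class comes in, carry the gap over from the gas phase to the conductor-like model of acetonitrile unchanged and allow 3.1 kcal/mol, which covers eight cases of ten; a single barrier is another matter: its median move, 4.3 kcal/mol, is at least twice the gap's, 1.4 kcal/mol; what is counted is what the change of medium does to a pair's gap, not the error of the continuum model.

The gap of this pair moves by 2.0 kcal/mol, which lies within the 3.1 kcal/mol that covers eight cases of ten; the order of the two holds, with the 4-bromophenyl member the lower in the gas phase as in the conductor-like model of acetonitrile.

How often such an estimate holds was counted on some computed cases of the class; for further cases it may hold less often.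

The gas-phase barriers are better taken from ωB97M-V/def2-TZVP, which on the same geometries gives 42.0 kcal/mol for the 4-pyridyl member and 39.2 kcal/mol for the 4-bromophenyl member.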